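`O=C1CC/[N+:7](=[CH:2]/c2ccc(F)cc2)[N-:1]1.C[CH:5]=[O:4]`

Take two structures that differ in one group, the group on C2: in one member a 4-fluorophenyl ring stands there, in the other a cyclopropyl ring. Nothing else changes. Here is the 4-fluorophenyl member as drawn: `O=C1CC/[N+:7](=[CH:2]/c2ccc(F)cc2)[N-:1]1.C[CH:5]=[O:4]>>C[C@@H:5]1[N:1]2C(=O)CC[N:7]2[C@H:2](c2ccc(F)cc2)[O:4]1`. Swap the ring on C2 and you have the cyclopropyl dipole, `O=C1CC/[N+](=C/C2CC2)[N-]1`, with the same partner, `CC=O`.

Now read the drawing. What has to happen? Two bonds form, C2-O4 and N1-C5. C2-N7 drops to a single bond, and so does O4-C5. Where does the varied group stand relative to all this? It sits directly on C2, an atom that gains a bond. N1 is the other dipole atom that gains a bond, and it is joined to C2 through N7.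

That leaves you with three questions. What does the change of group do to the barrier? Does it alter how far C2-O4 has come at the transition state? Does anything reach N1-C5?

You need one convention here: energies are given in electronic energy at ωB97M-V/def2-TZVP//B3LYP-D3(BJ)/def2-SVP in the gas phase and a barrier is counted from the separated molecules, unless something else is named. Computed for these two structures, from the cyclopropyl member to the 4-fluorophenyl member the barrier in electronic energy above the separated molecules at ωB97M-V/def2-TZVP//B3LYP-D3(BJ)/def2-SVP in the gas phase goes up by 2.1 kcal/mol, from 4.6 kcal/mol to 6.7 kcal/mol.

Now go to the two transition states, each of which has the exo shape. Take the bonds one at a time. The group stands on C2. The bond to ask about next is C2-O4, and then comes N1-C5, at the other end of the dipole. How will you judge their progress? By this measure: bond orders are Wiberg bond orders in the IAO basis, at B3LYP-D3(BJ)/def2-SVP. What do the two members show? The two members are about the same in the mean share of their change in bond order that the two forming bonds have made, the share of its change in bond order that C2-O4 has made, the share of its change in bond order that N1-C5 has made and the synchronicity, all at the transition state.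

And where on the path do these saddle points stand? The transition state is central in both members.

Where does the step end, then? In the calculation, the reaction energy in electronic energy between the separate, relaxed molecules of the two sides at ωB97M-V/def2-TZVP//B3LYP-D3(BJ)/def2-SVP in the gas phase for the cyclopropyl member, -26.9 kcal/mol, is lower than that for the 4-fluorophenyl member, -24.3 kcal/mol.

One last look, this time at the method behind the geometries. For that method, the calculation finds that the barrier in electronic energy above the separated molecules at B3LYP-D3(BJ)/def2-SVP in the gas phase for the 4-fluorophenyl member, 7.1 kcal/mol, is higher than that for the cyclopropyl member, 4.2 kcal/mol.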